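The forecaster's first thought, on seeing the two molecules side by side, was that a three-atom unit should add across a double bond in one go. Let us put the drawing on the board before we follow that thought. The reaction is `CC(=O)[CH:6]=[N+:9]=[N-:4].CO[C:7](C)=[CH2:3]>>CO[C@@:7]1(C)[C@H:6](C(C)=O)[N:9]=[N:4][CH2:3]1`, and partner A is `CC(=O)[CH:6]=[N+:9]=[N-:4]`, which bears N4, C6 and N9, and partner B is `[CH2:3]=[C:7](C)OC`, which bears C3 and C7. As drawn, C6 carries the acetyl group and a hydrogen, and N9 stands between C6 and N4. On the other molecule C7 carries the methoxy group and a methyl group, and C3 is a plain methylene end. Two new bonds are needed: C6-C7 forms and N4-C3 forms. In the product these five atoms make up a five-membered ring, with a double bond drawn between the two nitrogens.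

Now the reasoning. The forecaster thought that the acetyl group would make N4 the electrophilic end of its molecule. It reasoned that the methoxy group would push electron density onto C3 and that C7 would be left as the electrophilic carbon. To the forecaster both new bonds should then be electronically matched, so the climb from the complex was expected to be an easy one for a polar addition. On the geometry, the forecaster argued that the carbon-carbon contact should be the tighter of the two, and it thought that the substituents on C7 would keep that contact from closing up further. The carbon-nitrogen contact was expected to trail, and it was guessed the longer distance. Both distances should still stand above their final values, and the forecaster concluded that an exothermic ring closure would reach its saddle point early.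

We turn to the calculation, beginning with the geometry. At the saddle point the reacting atoms form a ring of five atoms, with the acetyl carbonyl group s-trans to the reacting C6-N9 double bond, and the vibration that carries the system across shows a single imaginary frequency of 439i cm-1. The optimised structure has C6-C7 measuring 2.35 Å at the transition state, against C6-C7 measuring 1.57 Å at the product end of the path. On this carbon-carbon distance, the blind forecast of 2.25 Å for C6-C7 at the transition state came out 0.10 Å too short, which counts as a hit. The other contact we ask about is the one to nitrogen, where we find N4-C3 measuring 2.07 Å, to be set beside N4-C3 measuring 1.47 Å at the product end of the path. The blind forecast of 2.40 Å for N4-C3 at the transition state came out 0.33 Å too long.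

How far have the bonds come electronically? A word on conventions for the board: bond orders are Wiberg bond orders in the IAO basis and charges are IAO charges, at B3LYP-D3(BJ)/def2-SVP. For the pair of new bonds, the bond order of N4-C3 at the transition state, 0.43, is larger than that of C6-C7, 0.30. Expressed as progress, C6-C7 has made 32% of its change in bond order at the transition state, and N4-C3 has made 43% of its change in bond order. We can also write that on average the two forming bonds stand at 37% of their change in bond order. As to where the saddle point lies along the path, the blind forecast that the transition state would be early holds: this is an early transition state.

What about the flow of charge between the molecules? In the computed frontier orbitals, the gap from the HOMO of partner A to the LUMO of partner B at B3LYP-D3(BJ)/def2-SVP, 7.7 eV, is larger than the gap from the HOMO of partner B to the LUMO of partner A at B3LYP-D3(BJ)/def2-SVP, 3.8 eV. At the saddle point partner B has given up 0.10 e of charge at the transition state.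

That leaves the energies, and the convention comes with them: barriers are counted from the complex of the two partners; unless something else is named they are given in electronic energy, in the gas phase, at ωB97M-V/def2-TZVP//B3LYP-D3(BJ)/def2-SVP. Across the whole step we have a -22.0 kcal/mol reaction energy in electronic energy between the minima at the two ends of the path at ωB97M-V/def2-TZVP//B3LYP-D3(BJ)/def2-SVP in the gas phase. The climb itself comes out as a 28.1 kcal/mol barrier in electronic energy above the complex of the two partners at ωB97M-V/def2-TZVP//B3LYP-D3(BJ)/def2-SVP in the gas phase. For that height, the blind forecast of 13.5 kcal/mol for the barrier in electronic energy above the complex of the two partners at ωB97M-V/def2-TZVP//B3LYP-D3(BJ)/def2-SVP in the gas phase came out 14.6 kcal/mol too low.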